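The bonds to make and break stand in `C[Se@@:1](=[O:4])[CH2:3][CH2:2]c1ccc(OC(F)(F)F)cc1>>C[Se:1][OH:4].FC(F)(F)Oc1ccc([CH:2]=[CH2:3])cc1`: H2-O4 forms, while H2-C2 and C3-Se1 break. As drawn, from left to right, this step is a selenoxide syn elimination.

Take the reactant, `C[Se@@:1](=[O:4])[CH2:3][CH2:2]c1ccc(OC(F)(F)F)cc1`. Its selenium, Se1, carries three groups as drawn: a methyl group, the oxygen O4 on a double bond, and the methylene carbon C3. The selenium is drawn as a stereocentre, with its configuration written into the structure. C3 is joined to C2, another methylene carbon, so a two-carbon chain links Se1 to the aromatic ring. C2 bears that ring directly, along with two hydrogens, and H2 is one of these two. The ring is a benzene ring of six carbons. In the para position to the chain it carries a trifluoromethoxy group: an oxygen on the ring, and on that oxygen a carbon bearing three fluorines. Neither the methyl group on Se1 nor the trifluoromethoxy group has a bond that changes in this step.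

The step takes H2 from C2 to O4, and Se1 parts from C3. C2-C3 rises to a double bond, Se1-O4 drops to a single bond, and one molecule becomes two. The new alkene, `[CH2:3]=[CH:2]c1ccc(OC(F)(F)F)cc1`, has C2 bearing the ring and one hydrogen, and C3 as a terminal methylene. The other product, `C[Se:1][OH:4]`, is a selenenic acid: Se1 bears the methyl group and O4, and O4 bears the former H2.

Barriers from the reactant at its lowest located minimum, in electronic energy, in the gas phase, on geometries optimised at B3LYP-D3(BJ)/def2-SVP. This step's barrier reads 18.3 kcal/mol at B3LYP-D3(BJ)/def2-SVP and 24.7 kcal/mol at ωB97M-V/def2-TZVP, a move by +6.4 kcal/mol. That move has a median of +7.7 kcal/mol in its class (35 steps computed alike) and runs from +6.2 kcal/mol to +8.5 kcal/mol in eight of ten: this step lies inside that span. In eight of ten or more of these steps the class's median, added to the barrier at B3LYP-D3(BJ)/def2-SVP, gave the barrier at ωB97M-V/def2-TZVP to within 1.5 kcal/mol: on a next step of the class computed alike allow for that much. On this step itself 18.3 kcal/mol with the median added gives 26.0 kcal/mol, 1.3 kcal/mol from the 24.7 kcal/mol at ωB97M-V/def2-TZVP: within that allowance; with nothing added the two barriers lie 6.4 kcal/mol apart; this step is one of the 35 steps counted.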